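The open-chain reactant `C/[CH:9]=[C:3](/O)[N:6]=[CH2:4]` is a run of four reacting atoms: C9, C3, N6 and C4. C9 carries a methyl group and one hydrogen. C3, in the middle of the chain, carries a hydroxyl group. N6 bears no substituent, and C4 is a plain methylene end. The product `C[C@H:9]1[CH2:4][N:6]=[C:3]1O` contains a ring of four atoms.

Which bonds have to change? The two chain ends are joined, so C9-C4 forms. As drawn, C3-C9 drops to a single bond, C3-N6 rises to a double bond, and C4-N6 drops to a single bond. The methyl group stays on C9 and the hydroxyl group stays on C3.

What would one expect from the structures alone? The forecaster reasoned that the small ring of the product would lie above the open conjugated chain in energy. It thought that the hydroxyl group on C3 stabilises the open chain and, probably mistakenly, that part of this would be lost in the ring, where the hydroxyl group in fact stays conjugated, now with the C3-N6 double bond. The forecaster concluded that the transition state should therefore look like the closed ring, so it should come late. The barrier was expected to be large, since the forecaster argued that the closure would pay both the intrinsic cost of the ring closure and the cost of the small ring. The forecaster pictured no intermediate: the new bond and the shift of the double bonds should go in a single stage.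

Two conventions are needed to follow the path. For the energies, unless something else is named, an energy here is an electronic energy at B3LYP-D3(BJ)/def2-SVP in the gas phase, and a barrier is counted from the minimum at the reactant end of the path. For the bonds, by bond order is meant the Wiberg bond order in the IAO basis, by charge the IAO charge.

Where do the two chain ends stand at the reactant end of the stretch? In the calculation, at 2% of the stretch of the path in which the bonds change the electronic energy at B3LYP-D3(BJ)/def2-SVP in the gas phase is 15.5 kcal/mol above the minimum at the reactant end of the path, with C9-C4 at 2.61 Å (bond order 0.14).

The next thing to look for is the top of the profile and its place on the path. The optimised saddle point, in which the reacting atoms form a ring of four atoms, stands for a 36.9 kcal/mol barrier in electronic energy above the minimum at the reactant end of the path at B3LYP-D3(BJ)/def2-SVP in the gas phase. A single-point energy on the same geometries yields a 36.6 kcal/mol barrier in electronic energy above the minimum at the reactant end of the path at ωB97M-V/def2-TZVP//B3LYP-D3(BJ)/def2-SVP in the gas phase. On the height, the blind forecast of 42.0 kcal/mol for the barrier in electronic energy above the minimum at the reactant end of the path at B3LYP-D3(BJ)/def2-SVP in the gas phase was 5.1 kcal/mol too high.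

As to its place, the transition state lies at 50% of the stretch of the path in which the bonds change. The blind forecast that the transition state would be late does not hold: judged by how far the bond changes have come, the transition state is central.

How does the new bond fare across the stretch? Computed along the path, C9-C4 reaches half of its change at 49% of the stretch of the path in which the bonds change. The blind forecast that the path would run in one stage holds: along the path the bonds change in one stage.

What remains is the product end, where the thing to look at is again the distance between the former chain ends: at 100% of the stretch of the path in which the bonds change the electronic energy at B3LYP-D3(BJ)/def2-SVP in the gas phase is 8.4 kcal/mol above the minimum at the reactant end of the path, with C9-C4 at 1.71 Å (bond order 0.93).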